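Let us put the step on the board: `CCC[Se:7]CCC.C[C:9](=[O:8])[O:6][OH:3]>>CCC[Se:7](CCC)=[O:3].C[C:9]([OH:8])=[O:6]`. On the left, Se7 carries two propyl groups. Beside it stands the peroxide chain: H3 is bonded to O3, O3 is bonded to O6, and O6 is bonded to C9, which also carries a methyl group and the doubly bonded O8. Two bonds form, Se7-O3 and H3-O8, and two break, O3-H3 and O3-O6. On the right, O6-C9 gains double-bond character and C9-O8 drops to a single bond. So O3 passes to selenium, and H3 passes from O3 to O8.

As drawn, from left to right, this step is an oxidation of a selenide to the selenoxide by a peracid.

What do we mean when we say the barrier of this step? Which kind of energy do we write down, and from which zero do we count? For what comes, we note the setting, unless another is named: electronic energy, ωB97M-V/def2-TZVP//B3LYP-D3(BJ)/def2-SVP, the gas phase; a barrier is measured from the separated molecules.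

In the calculation the saddle point has a barrier of 11.5 kcal/mol in electronic energy above the separated molecules at ωB97M-V/def2-TZVP//B3LYP-D3(BJ)/def2-SVP in the gas phase. Now we go through the kinds of energy one at a time, beginning with a correction for vibration. Zero-point energy is the vibrational energy that a molecule retains even in its lowest vibrational state. With that term the saddle point has a barrier of 11.3 kcal/mol in electronic energy with zero-point energy above the separated molecules at ωB97M-V/def2-TZVP//B3LYP-D3(BJ)/def2-SVP in the gas phase. Enthalpy comes next, with a barrier of 11.5 kcal/mol in enthalpy above the separated molecules at ωB97M-V/def2-TZVP//B3LYP-D3(BJ)/def2-SVP in the gas phase.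

Now we write down the free energy, and the saddle point has a barrier of 22.7 kcal/mol in free energy (harmonic, 1 atm) above the separated molecules at ωB97M-V/def2-TZVP//B3LYP-D3(BJ)/def2-SVP in the gas phase. Let us also note the shift on the other level: at B3LYP-D3(BJ)/def2-SVP in the gas phase, free energy (harmonic, 1 atm) in place of electronic energy raises the barrier, counted from the separated molecules, by 11.2 kcal/mol. With the low modes after Grimme the saddle point has a barrier of 24.1 kcal/mol in free energy (low modes after Grimme, 1 atm) above the separated molecules at ωB97M-V/def2-TZVP//B3LYP-D3(BJ)/def2-SVP in the gas phase. The standard state is the final choice of this kind: the harmonic treatment brings a barrier of 20.8 kcal/mol in free energy (harmonic, 1 M) above the separated molecules at ωB97M-V/def2-TZVP//B3LYP-D3(BJ)/def2-SVP in the gas phase, and the low modes after Grimme bring a barrier of 22.2 kcal/mol in free energy (low modes after Grimme, 1 M) above the separated molecules at ωB97M-V/def2-TZVP//B3LYP-D3(BJ)/def2-SVP in the gas phase.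

Up to here every number starts from the separated molecules. The two partners also form a complex, and that gives us a second zero. On the board, this second zero brings a barrier of 16.9 kcal/mol in electronic energy above the complex of the two partners at ωB97M-V/def2-TZVP//B3LYP-D3(BJ)/def2-SVP in the gas phase. In free energy it brings a barrier of 16.4 kcal/mol in free energy (harmonic, 1 atm) above the complex of the two partners at ωB97M-V/def2-TZVP//B3LYP-D3(BJ)/def2-SVP in the gas phase.

How far apart do the two zeros lie? Counted from the complex of the two partners the barrier in electronic energy at B3LYP-D3(BJ)/def2-SVP in the gas phase is 9.2 kcal/mol higher than counted from the separated molecules. One caution: in a basis of this size each partner borrows the other's basis functions once the two are close, which lowers the complex and the transition state by a few kcal/mol against the separated molecules (basis-set superposition).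

Where does the step lead? The path ends with a reaction energy of -40.3 kcal/mol in electronic energy between the minima at the two ends of the path at B3LYP-D3(BJ)/def2-SVP in the gas phase. We also write down a reaction energy of -41.4 kcal/mol in electronic energy between the minima at the two ends of the path at ωB97M-V/def2-TZVP//B3LYP-D3(BJ)/def2-SVP in the gas phase.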